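Let's take a case together, and begin with what the forecaster could see. It had the drawing of the step, the bonds that change, the level and the medium; every computed number stayed hidden from it. You get that drawing too: `N#C/[CH:5]=[CH:2]/[CH:3]=[CH2:6].CC(=O)[C:8]#[CH:4]>>CC(=O)[C:8]1=[CH:4][C@H:5](C#N)[CH:2]=[CH:3][CH2:6]1`. Partner A is `[CH2:6]=[CH:3]/[CH:2]=[CH:5]/C#N`, which bears C2, C3, C5 and C6, and partner B is `[CH:4]#[C:8]C(C)=O`, which bears C4 and C8.

Read the structures with me. What hangs on the chain C5, C2, C3, C6? A cyano group stands on C5, and C6 is a bare methylene end. What about the triple bond? An acetyl group stands on C8, and C4 carries a hydrogen and nothing else. Which bonds must change? C6-C8 and C5-C4 form, and they close a ring of six carbons. C3-C2 rises to a double bond, while C6-C3 and C2-C5 drop to single bonds. C8-C4 is drawn triple on the left and double on the right. The cyano group now sits on a new stereocentre at C5, and the acetyl group sits on the ring double bond at C8.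

The step drawn here, read from left to right, is a Diels-Alder reaction with an alkyne as the dienophile.

Turning an acyl group about its bond to the alkyne carbon can give more than one saddle point, and only one of them is given here, so its barrier is not shown to be the lowest; in a check of twelve reactions of ester and ketone alkynes (b3lyp-d3bj with def2-svp, three starts each, one group turned) two or three were found, the next about as high as the lowest on ten.

What would you make of this from the drawing alone? The forecaster reasoned that the cyano group would weaken the donor ability of partner A. It reasoned that the frontier-orbital gap would be wider than in a matched pairing of donor and acceptor. It thought that a stiff, linear alkyne should be less reactive than the corresponding alkene. The forecaster argued that C5 meeting C4 and C6 meeting C8 would be a poor pairing for polar frontier-orbital coefficients. The forecaster concluded that all of this would push the barrier up. It reasoned that the pairing should work against strong charge transfer, and it expected the two new bonds to come out close in length. It guessed that C6-C8 at the unsubstituted end should be marginally shorter than C5-C4 at the cyano-bearing end. The forecaster pictured partial bonds and a triple bond still largely intact, and it concluded that the transition state would be central.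

Now to the calculation, geometry before energy. How long are the forming bonds at the saddle point? The optimised structure has a C6-C8 distance of 2.28 Å at the transition state. The forecast of 2.18 Å for C6-C8 came out 0.10 Å too short, which counts as a hit. At the other end of the new ring stands a C5-C4 distance of 2.25 Å. The forecast of 2.24 Å for C5-C4 came out 0.01 Å too short, which counts as a hit. Set beside those, the ring closes with a C6-C8 distance of 1.50 Å at the product end of the path and a C5-C4 distance of 1.51 Å.

How far have the bonds come by then? For that question, by bond order is meant the Wiberg bond order in the IAO basis, by charge the IAO charge, at B3LYP-D3(BJ)/def2-SVP. Along the old chain the saddle point shows a C3-C2 bond order of 1.36 at the transition state, a C6-C3 bond order of 1.55 and a C2-C5 bond order of 1.46. The old triple bond stands at a C8-C4 bond order of 2.47. The two new bonds carry a C6-C8 bond order of 0.28 and a C5-C4 bond order of 0.30. On average the two forming bonds stand at 29% of their change in bond order. The blind forecast that the transition state would be central does not hold: the saddle point is early.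

What remains is the energy. Unless something else is named, barriers are counted from the separated molecules and given in electronic energy, in the gas phase, at ωB97M-V/def2-TZVP//B3LYP-D3(BJ)/def2-SVP. What does the shape of the saddle point cost the two partners? The electronic distortion energy of partner B at B3LYP-D3(BJ)/def2-SVP in the gas phase, 10.2 kcal/mol, is smaller than that of partner A, 15.9 kcal/mol. Against that cost stands an electronic interaction energy of -13.2 kcal/mol between the two distorted partners at the transition state at B3LYP-D3(BJ)/def2-SVP in the gas phase. The 15.9 kcal/mol of electronic energy to distort partner A, the 10.2 kcal/mol of electronic energy to distort partner B and the electronic interaction energy of -13.2 kcal/mol between them add up to the barrier of 12.9 kcal/mol in electronic energy above the separated molecules at B3LYP-D3(BJ)/def2-SVP in the gas phase. And the other end of the path? The step as a whole comes with a reaction energy that comes to -64.0 kcal/mol in electronic energy between the separate, relaxed molecules of the two sides at ωB97M-V/def2-TZVP//B3LYP-D3(BJ)/def2-SVP in the gas phase.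

How high is the barrier on the structures you have just read? One set of structures, the saddle point and the minima on both sides as optimised at B3LYP-D3(BJ)/def2-SVP, gives a barrier in electronic energy above the separated molecules in the gas phase of 12.9 kcal/mol at B3LYP-D3(BJ)/def2-SVP, 16.3 kcal/mol at M06-2X/6-311+G(d,p), 11.0 kcal/mol at PBE0-D3(BJ)/def2-SVP, 16.9 kcal/mol at ωB97X-D/def2-SVP and 18.1 kcal/mol at ωB97M-V/def2-TZVP. The blind forecast of 26.0 kcal/mol for the barrier in electronic energy above the separated molecules at ωB97M-V/def2-TZVP//B3LYP-D3(BJ)/def2-SVP in the gas phase came out 7.9 kcal/mol too high.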